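Which groups sit on or next to the reacting atoms of this step, `O=[C:2]1[CH2:9]/[C:8](=C\c2ccccn2)[O:7]1>>O=[C:2]=[O:7].C(c1ccccn1)=[C:8]=[CH2:9]`?

As drawn, from left to right, this step is a loss of carbon dioxide from a 4-alkylidene beta-lactone to an allene.

What is the reactant? `O=[C:2]1[CH2:9]/[C:8](=C\c2ccccn2)[O:7]1` holds a four-membered ring of C2, C9, C8 and O7. C2 carries a carbonyl oxygen outside the ring. C9 is a methylene group. C8 carries a double bond out of the ring to a carbon with one hydrogen, and that carbon bears a pyridine ring, joined through the ring carbon next to the nitrogen.

Which bonds change? C9-C2 breaks, and O7-C8 breaks. These two bonds share no atom. C9-C8 rises to a double bond, and C2-O7 rises to a double bond.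

Where do the labelled atoms end up? Carbon dioxide, `O=[C:2]=[O:7]`, takes C2, O7 and the carbonyl oxygen. The allene, `[CH2:9]=[C:8]=Cc1ccccn1`, takes C8 and C9, with C9 as its methylene end and the pyridine ring on its other end.

The barriers told here are electronic energies, all at B3LYP-D3(BJ)/def2-SVP; no structure was relaxed in a solvent model: each such model acts on the gas-phase geometries as they are; the zero of every barrier is the reactant at its lowest located minimum. For this step the calculation gives a barrier of 51.8 kcal/mol in the gas phase and of 49.8 kcal/mol in a conductor-like polarizable continuum model of toluene, and the shift is -2.0 kcal/mol. Among the steps counted for the class, 60 in all, a median shift of -1.1 kcal/mol is found, and a span of -1.9 kcal/mol to -0.2 kcal/mol for eight of ten; this step belongs to those counted and lies below that span. As for a further step of this class, the estimate of the barrier in the conductor-like model of toluene is the value in the gas phase less 1.1 kcal/mol, in most cases within 0.9 kcal/mol, the farthest that the span runs from its median; what the margin covers is the shift's spread among the counted steps, not a model's error; with 0.9 kcal/mol of margin on 1.1 kcal/mol, eight cases of ten share the sign of the shift, while its size runs from -1.9 kcal/mol to -0.2 kcal/mol. On the present step 51.8 kcal/mol less 1.1 kcal/mol comes out at 50.7 kcal/mol, beside 49.8 kcal/mol computed in the conductor-like model of toluene; the gap, 0.9 kcal/mol, lies inside the margin; had nothing been taken off, 2.0 kcal/mol would lie between the two; a step past the span's end nearer the median may still be inside the margin, which goes by the longer side.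

How often such an estimate holds was counted on some computed cases of the class; for further cases it may hold less often.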